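How high is the barrier of this step, and how far does that number differ from one level of theory to another?

Let us start with the drawing: `C[C:1](N)=[O:9].[H]/N=[C:4](/C)[CH:7](C)[CH3:2]>>C[CH:7]=[CH2:2].[H]/N=[C:4](/C)[C:1](C)(N)[OH:9]`. On the left, C1 carries a methyl group and an amino group and is doubly bonded to O9. C4 carries a methyl group and the imine nitrogen with its hydrogen, and it is joined to C7. C7 bears a methyl group and C2, a methyl carbon that holds H2.

Now compare the two sides. C7-C4 breaks and C4-C1 forms as a new bond. C2-H2 breaks and H2-O9 forms as a new bond. C7-C2 rises to a double bond, which makes propene the departing molecule. C1-O9 drops to a single bond, and O9 ends up as a hydroxyl group on C1.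

The saddle point and the minima on both sides were optimised at B3LYP-D3(BJ)/def2-SVP, and at the saddle point the reacting atoms form a ring of six atoms. Each other level here is a single point on those geometries. How high is the barrier at each level? And what is the reaction energy at each?

Energies are given in electronic energy at B3LYP-D3(BJ)/def2-SVP in the gas phase, unless something else is named, and a barrier is counted from the separated molecules. The geometry's own level arrives at a barrier in electronic energy above the separated molecules at B3LYP-D3(BJ)/def2-SVP in the gas phase that comes to 84.5 kcal/mol. The first single point yields a barrier in electronic energy above the separated molecules at B3LYP/def2-SVP//B3LYP-D3(BJ)/def2-SVP in the gas phase that comes to 94.4 kcal/mol. Next comes a barrier in electronic energy above the separated molecules at M06-2X/def2-TZVP//B3LYP-D3(BJ)/def2-SVP in the gas phase that comes to 92.9 kcal/mol. The last single point gives a barrier in electronic energy above the separated molecules at ωB97M-V/def2-TZVP//B3LYP-D3(BJ)/def2-SVP in the gas phase that comes to 96.1 kcal/mol.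

Now the two sides of the reaction, taken as separate molecules. The geometry's own level has a 30.4 kcal/mol reaction energy in electronic energy between the separate, relaxed molecules of the two sides at B3LYP-D3(BJ)/def2-SVP in the gas phase. The first single point has a 31.0 kcal/mol reaction energy in electronic energy between the separate, relaxed molecules of the two sides at B3LYP/def2-SVP//B3LYP-D3(BJ)/def2-SVP in the gas phase. Next stands a 27.5 kcal/mol reaction energy in electronic energy between the separate, relaxed molecules of the two sides at M06-2X/def2-TZVP//B3LYP-D3(BJ)/def2-SVP in the gas phase. The last single point has a 28.6 kcal/mol reaction energy in electronic energy between the separate, relaxed molecules of the two sides at ωB97M-V/def2-TZVP//B3LYP-D3(BJ)/def2-SVP in the gas phase.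

How far does each barrier lie from the one at the geometry's own level? Take the dispersion term to begin with: at B3LYP-D3(BJ)/def2-SVP, in electronic energy, the D3(BJ) dispersion term lowers the barrier, counted from the separated molecules, by 9.9 kcal/mol. For the next single point, in electronic energy in the gas phase, the change from B3LYP-D3(BJ)/def2-SVP to M06-2X/def2-TZVP//B3LYP-D3(BJ)/def2-SVP raises the barrier, counted from the separated molecules, by 8.4 kcal/mol. And for the last one, in electronic energy in the gas phase, the change from B3LYP-D3(BJ)/def2-SVP to ωB97M-V/def2-TZVP//B3LYP-D3(BJ)/def2-SVP raises the barrier, counted from the separated molecules, by 11.6 kcal/mol.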